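In `[H]/N=[C:8](/C)[N:3](C)N/[CH:2]=[CH:9]/N>>[H]/N=[C:8](/C)[CH:9](N)[CH:2]1N[N:3]1C`, C8-C9 and N3-C2 have to be made and N3-C8 has to be broken. Sorted by what happens to the bonds, this step stands with steps that start from one molecule, from two public data sets, recomputed alike, in which likewise a carbon-carbon bond forms, a carbon-nitrogen bond forms, a carbon-nitrogen bond breaks and a carbon-carbon double bond becomes a single bond. For the class it counts which bonds change and which of them share an atom, nothing else in the molecule; no member has more than 10 non-hydrogen atoms.

What is the reactant? It is an open chain. C8 is an imine carbon: it carries a double bond to a nitrogen bearing hydrogen, a methyl group and a single bond to N3. N3 carries a methyl group of its own and a single bond to an unlabelled nitrogen with one hydrogen, and that nitrogen is bonded to C2. C2 is joined by a double bond to C9, and C9 bears an amino group; each of these two carbons has one hydrogen.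

What changes between the labelled atoms? N3-C8 breaks, and C8-C9 forms. N3-C2 forms, and C2-C9 drops to a single bond. At the saddle point the reacting atoms C8, C9, C2 and N3 form a ring of four atoms.

What is new in the product? It holds a ring of three atoms, with C2, N3 and the unlabelled nitrogen as its members. C9 is now a saturated carbon bearing the amino group, C8 and C2.

Gas phase, electronic energies, barriers from the minimum at the reactant end of the path; the geometries come from B3LYP-D3(BJ)/def2-SVP. From B3LYP-D3(BJ)/def2-SVP to ωB97M-V/def2-TZVP this step's barrier goes from 84.2 kcal/mol to 81.5 kcal/mol: by -2.7 kcal/mol. Of its class 182 steps are computed alike: for them that move has a median of -1.7 kcal/mol, and eight of ten lie between -3.8 kcal/mol and +2.4 kcal/mol: this step lies inside that span. The class's median move, -1.7 kcal/mol, is smaller than the allowance, so it is the allowance that counts; the barrier at ωB97M-V/def2-TZVP of a next step computed alike is estimated by its barrier at B3LYP-D3(BJ)/def2-SVP with the class's median added, give or take 4.1 kcal/mol: the sum lay that near in eight of ten or more of the steps counted. With nothing added this step's barriers at B3LYP-D3(BJ)/def2-SVP and at ωB97M-V/def2-TZVP lie 2.7 kcal/mol apart; adding the median gives 82.5 kcal/mol and leaves 1.0 kcal/mol: within the allowance. The 182 steps counted include this step.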